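`c1cnc[c:6](c1)[NH:1][C:2]([C@@H:5]1SCC(c2[c:7]1cc(c(C)c2)C)=O)=[O:4]`

The bond C2-N1 is the part that turns in `c1cnc[c:6](c1)[NH:1][C:2]([C@@H:5]1SCC(c2[c:7]1cc(c(C)c2)C)=O)=[O:4]`. No bond forms or breaks: this is a rotation about the carbon-nitrogen bond in an N-aryl amide. On one side of this bond, C2 carries the carbonyl oxygen O4 and is bonded to C5, a stereogenic ring carbon. C5 also holds one hydrogen, a ring sulfur atom and C7, an aromatic carbon of the fused benzene ring with its two methyl groups. The sulfur ring contains a second carbonyl group. On the other side, N1 carries H1 and C6, the carbon through which a pyridine ring is attached. Behind both geometries and energies stands OrbMol v2, a neural network potential. The drawing is the same at both ends and leaves several questions open. Which group on N1 lies on the side of O4, and does that change? How do the two groups on N1 sit at the top of the path? Does C2-N1 stretch there, and does N1 keep its geometry? Do the neighbouring groups stay still? How high is the top, and where does the step end?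

The side of O4 is held by C6 at the start and by H1 at the end. The torsion O4-C2-N1-H1 goes from about -175° through 106° at the saddle to about 0°, and the torsion O4-C2-N1-C6 is about 0° at the start, -116° at the saddle and about -170° at the end. At the transition state both groups on N1 lean away from O4, one on each face of the carbonyl plane. At the start C2-N1 is 1.37 Å, at the saddle point 1.44 Å, at the end 1.37 Å. At the saddle point the angle sum at N1 comes to about 345°; it is 360° at the start and 359° at the end. C2-O4 is 1.21 Å at the start, 1.19 Å in the transition structure and 1.21 Å at the end. C2-C5 reads 1.54 Å in the transition state, against 1.54 Å at the start and 1.55 Å at the end. C5-C2 turns as well on the way: the torsion C7-C5-C2-O4 goes from about 155° at the start to 163° at the saddle point and to about -140° at the end. The group joined through N1-C6 turns as well.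

Barriers count from the starting minimum, as gas-phase electronic energy, save where noted. The path crosses a saddle point 15.5 kcal/mol above the start in electronic energy and carries a barrier of 15.0 kcal/mol in free energy (298 K, one atmosphere, low modes treated after Grimme). The path was followed from a single initial conformer. The step ends 3.4 kcal/mol above its start in electronic energy, and the free energy of the step at 298 K comes to 3.5 kcal/mol. OrbMol v2 stands in for ωB97M-V/def2-TZVPD. The saddle point also sets a barrier of 12.1 kcal/mol in electronic energy for the way back. Only one of the two paths over the top was followed.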